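We put the step on the board: `[RhH:3]<-1(<-[C-]#[O+])(<-[C-]#[O+])(<-[CH2:2]=[CH:4]1[C@H](c1c(Cl)cc(Cl)cc1)/C=C/c1ccccc1C(F)(F)F)<-[P](C(C)C)(C(C)C)C(C)C>>[Rh:3](<-[C-]#[O+])([C@H:4]([CH3:2])[C@@H](/C=C/c1c(C(F)(F)F)cccc1)c1ccc(Cl)cc1Cl)(<-[P](C(C)C)(C(C)C)C(C)C)<-[C-]#[O+]` Behind both energies and geometries stands OrbMol v2, which is a neural network potential. We begin at the far end of the drawing, on the benzene ring with its trifluoromethyl group, and walk along the double bond of the styryl arm to the stereocentre that carries the dichlorophenyl ring. The next atom is C4, double-bonded to the terminal carbon C2, and that pair sits side-on on Rh3. An arrow marks a ligand atom that lends electrons to the metal, and arrows from neighbouring carbons stand for one side-on hold. In the starting complex Rh3 carries triisopropylphosphine and two carbon monoxide ligands, and H3 sits on the metal as a hydride. As drawn, the step is an insertion of an alkene into a rhodium-hydrogen bond that gives the branched alkyl. In the drawing C2-H3 forms while Rh3-H3 and Rh3-C2 break. At the other end of the step, C4 holds the metal by a single bond and C2 has become a methyl group, with the phosphine and both carbonyls still on Rh3. At the start the alkene lies across the line from Rh3 to H3, so its turn is part of the climb.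

The blind forecaster saw the drawing, the type of step and a note on the start, and no number. The forecaster read the start as a crowded hydride with a full electron count, whose alkene had to turn into line with Rh3-H3 at a modest cost, as the metal's electron gift to the alkene was partly lost and the carbonyls competed for the same density. The saddle point was pictured as a compact ring of Rh3, H3, C2 and C4, with H3 passing to the terminal carbon while C4 stayed on the metal. Hydride transfer to a coordinated alkene on rhodium seemed easy, yet the forecaster pushed the barrier up a little for the turn, the branched outcome, the bulky phosphine and the large substituent on C4. The product looked uphill, having lost the side-on bond and gained only a hindered secondary metal-carbon bond, though a weak contact from a carbon-hydrogen bond or the nearby aryl or vinyl group was thought to recover part of the cost. The transfer was judged fairly early but compact, with Rh3-H3 stretched only a little and C2-H3 still long, the metal keeping a firm hold on the hydrogen as it crossed.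

Now we turn to the calculation. OrbMol v2 aims to copy ωB97M-V/def2-TZVPD, and a small network trained at this level on like steps corrected the electronic energies. We write the energies in a column. Barriers count from the first minimum, in gas-phase electronic energy. The column opens with a climb of 11.8 kcal/mol to the saddle point. The barrier belongs to one initial conformer. The forecast of 13.0 kcal/mol for the barrier lay 1.2 kcal/mol too high. Counted from the start, the final form is 6.8 kcal/mol lower, and the column also holds 18.6 kcal/mol for the reverse step. The guess of 6.0 kcal/mol for end minus start lay 12.8 kcal/mol too high.

We now follow the atoms around the metal. At the saddle point C2-H3 is 1.57 Å, after the step 1.09 Å. For C2-H3 in the transition state the guess came to 1.70 Å, 0.13 Å too long. Before the step Rh3-H3 is 1.55 Å, at the saddle point 1.62 Å. For Rh3-H3 in the transition structure the forecast came to 1.64 Å, 0.02 Å too long. Rh3-C2 is 2.30 Å at the saddle point, and at the saddle point Rh3-C4 stands at 2.25 Å. Before the step C4-C2 is 1.39 Å, at the transition state 1.41 Å, after the step 1.53 Å. The angle C4-Rh3-H3 is 77° at the saddle, and the angle Rh3-H3-C2 is 92° at the transition state.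

We add margin notes beside the column. One arrangement of the ligands was computed. Zero-point energy is missing from the electronic energies, and a hydrogen moves in this step. This is one step of the cycle, from a complex taken as formed.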